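I read the groups off the drawing: `COC(=O)[N:4]=[N+:5]=[N-:7].CC(=O)[C:9](C)=[CH2:3]>>COC(=O)[N:4]1[N:5]=[N:7][C@:9](C)(C(C)=O)[CH2:3]1`. N4 carries the ester group. C9 carries a methyl group and an acetyl group. C3 is a bare methylene end. Bonds N4-C3 and N7-C9 form, and the product holds a ring of five atoms. The step drawn here, read from left to right, is a 1,3-dipolar cycloaddition of an azide to an alkene.

I want the expectation from the structures alone before any number. The forecaster reasoned that the ester group on N4 would pull electron density from the azide. It reasoned that the acetyl group on C9 would pull density from the alkene as well. The forecaster expected a frontier-orbital gap that would not be small. It thought the methyl group on C9 would raise the barrier. For the reaction energy, the forecaster reasoned that trading two pi bonds for two sigma bonds should run strongly downhill. It expected the lost conjugation of the acetyl group to take back some of that gain.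

Now I commit to a height. The setting, unless another is named: electronic energy, ωB97M-V/def2-TZVP//B3LYP-D3(BJ)/def2-SVP, the gas phase, with a barrier measured from the separated molecules. The calculation gives a 19.6 kcal/mol barrier at ωB97M-V/def2-TZVP//B3LYP-D3(BJ)/def2-SVP in the gas phase, in electronic energy, above the separated molecules. The blind forecast of 22.0 kcal/mol for the barrier in electronic energy above the separated molecules at ωB97M-V/def2-TZVP//B3LYP-D3(BJ)/def2-SVP in the gas phase lies 2.4 kcal/mol over the calculated value.

That figure is bare electronic energy, and I walk through the other kinds one at a time. Zero-point energy is the vibrational energy that a molecule keeps even at absolute zero. With it included, I have a 20.5 kcal/mol barrier at ωB97M-V/def2-TZVP//B3LYP-D3(BJ)/def2-SVP in the gas phase, in electronic energy with zero-point energy, above the separated molecules. Enthalpy brings a 20.1 kcal/mol barrier at ωB97M-V/def2-TZVP//B3LYP-D3(BJ)/def2-SVP in the gas phase, in enthalpy, above the separated molecules. Free energy is the next kind, and I get a 33.0 kcal/mol barrier at ωB97M-V/def2-TZVP//B3LYP-D3(BJ)/def2-SVP in the gas phase, in free energy (harmonic, 1 atm), above the separated molecules. The treatment of the low modes gives a 33.9 kcal/mol barrier at ωB97M-V/def2-TZVP//B3LYP-D3(BJ)/def2-SVP in the gas phase, in free energy (low modes after Grimme, 1 atm), above the separated molecules. Switching the standard state, I reach a 31.1 kcal/mol barrier at ωB97M-V/def2-TZVP//B3LYP-D3(BJ)/def2-SVP in the gas phase, in free energy (harmonic, 1 M), above the separated molecules and a 32.0 kcal/mol barrier at ωB97M-V/def2-TZVP//B3LYP-D3(BJ)/def2-SVP in the gas phase, in free energy (low modes after Grimme, 1 M), above the separated molecules.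

Next I keep the geometries and change the method. With the saddle point and the minima on both sides kept as optimised at B3LYP-D3(BJ)/def2-SVP, the barrier in electronic energy above the separated molecules in the gas phase comes to 12.1 kcal/mol at B3LYP-D3(BJ)/def2-SVP, 18.7 kcal/mol at B3LYP/6-31G(d), 11.7 kcal/mol at B3LYP-D3(BJ)/6-31G(d), 18.7 kcal/mol at M06-2X/6-311+G(d,p) and 19.6 kcal/mol at ωB97M-V/def2-TZVP. I set each one against the method of the geometry. From B3LYP-D3(BJ)/def2-SVP to B3LYP/6-31G(d)//B3LYP-D3(BJ)/def2-SVP the barrier, counted from the separated molecules, rises by 6.6 kcal/mol; both barriers are in electronic energy in the gas phase. I take the next one. From B3LYP-D3(BJ)/def2-SVP to B3LYP-D3(BJ)/6-31G(d)//B3LYP-D3(BJ)/def2-SVP the barrier, counted from the separated molecules, moves by 0.4 kcal/mol: the two values count as about the same; both barriers are in electronic energy in the gas phase. One remains. From B3LYP-D3(BJ)/def2-SVP to M06-2X/6-311+G(d,p)//B3LYP-D3(BJ)/def2-SVP the barrier, counted from the separated molecules, rises by 6.6 kcal/mol; both barriers are in electronic energy in the gas phase.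

The continuum solvents come last. Going from the gas phase to a conductor-like polarizable continuum model of acetonitrile at B3LYP-D3(BJ)/def2-SVP, in electronic energy, raises the barrier, counted from the separated molecules, by 1.1 kcal/mol. I swap the model for that solvent: going from the gas phase to the SMD (solvation model based on density) continuum model of acetonitrile at B3LYP-D3(BJ)/def2-SVP, in electronic energy, moves the barrier, counted from the separated molecules, by 0.5 kcal/mol: the two values count as about the same. Then I change the solvent. Going from the gas phase to a conductor-like polarizable continuum model of toluene at B3LYP-D3(BJ)/def2-SVP, in electronic energy, moves the barrier, counted from the separated molecules, by 0.7 kcal/mol: the two values count as about the same. I swap the model once again: going from the gas phase to the SMD (solvation model based on density) continuum model of toluene at B3LYP-D3(BJ)/def2-SVP, in electronic energy, moves the barrier, counted from the separated molecules, by 0.8 kcal/mol: the two values count as about the same.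

Where does the step lead? It ends with a -29.6 kcal/mol reaction energy at ωB97M-V/def2-TZVP//B3LYP-D3(BJ)/def2-SVP in the gas phase, in electronic energy, between the separate, relaxed molecules of the two sides. The blind forecast of -30.0 kcal/mol for the reaction energy in electronic energy between the separate, relaxed molecules of the two sides at ωB97M-V/def2-TZVP//B3LYP-D3(BJ)/def2-SVP in the gas phase lies 0.4 kcal/mol under the calculated value and counts as a hit. The path itself shows a -22.5 kcal/mol reaction energy at ωB97M-V/def2-TZVP//B3LYP-D3(BJ)/def2-SVP in the gas phase, in electronic energy, between the minima at the two ends of the path. The method of the geometry shows a -17.8 kcal/mol reaction energy at B3LYP-D3(BJ)/def2-SVP in the gas phase, in electronic energy, between the minima at the two ends of the path.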